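What a forecaster could see were the structures, the bonds that change, the level and the medium; what it could not see was any number from the calculation. Partner A is `[H]/N=[C:3](\[O:9]C)[C:8](C)=[O:6]`, which bears C3, O6, C8 and O9, and partner B is `C[OH:1]`, which bears O1 and H1. In partner A, C3 carries the imine nitrogen, the methoxy oxygen O9 and C8. C8 carries a methyl group and the carbonyl oxygen O6. In partner B, O1 carries H1 and a methyl group. Three bonds form, C3-O1, C8-O9 and O6-H1, and two break, C3-O9 and O1-H1, while C8-O6 drops to a single bond. C3 thus ends up with O1 in place of O9, and C8 ends up with O9 and a hydroxyl group made of O6 and the former H1.

The forecaster reasoned that O9 would bridge C3 and C8 through two partial bonds. The forecaster judged that such a shift of an alkoxy group would be costly. It reasoned that neither carbon would be strongly electron-poor once O1 had started to bond to C3. The forecaster thought that partner B would be a weak nucleophile and a weak acid. It thought that the imine nitrogen would help a little at C3 and that C8 would be a reasonable acceptor. From these points the forecaster guessed a number for the barrier. The forecaster pictured the two partial bonds to O9 as long and roughly balanced. It expected C8-O9 to be somewhat longer than C3-O9, since C8 should still be fairly planar. The forecaster reasoned that bond making and bond breaking should have come equally far with the proton in transit. That should put the transition state near the middle of the path.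

Now the calculation. Energies are given in electronic energy at ωB97M-V/def2-TZVP//B3LYP-D3(BJ)/def2-SVP in the gas phase, unless something else is named, and a barrier is counted from the separated molecules. The climb comes out as a barrier of 48.0 kcal/mol in electronic energy above the separated molecules at ωB97M-V/def2-TZVP//B3LYP-D3(BJ)/def2-SVP in the gas phase. The blind forecast of 39.0 kcal/mol for the barrier in electronic energy above the separated molecules at ωB97M-V/def2-TZVP//B3LYP-D3(BJ)/def2-SVP in the gas phase came out 9.0 kcal/mol too low. Between the two partners, the gap from the HOMO of partner B to the LUMO of partner A at B3LYP-D3(BJ)/def2-SVP, 5.4 eV, is smaller than the gap from the HOMO of partner A to the LUMO of partner B at B3LYP-D3(BJ)/def2-SVP, 8.6 eV.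

At the saddle point the reacting atoms form a ring of six atoms: C3, O1, H1, O6, C8 and O9. The bonds to O9 come next. The optimised structure has a C8-O9 distance of 2.14 Å at the transition state, set against a C8-O9 distance of 1.42 Å at the product end of the path. The blind forecast of 2.10 Å for C8-O9 at the transition state came out 0.04 Å too short, which counts as a hit. The bond that O9 leaves goes from a C3-O9 distance of 1.34 Å at the reactant end of the path to a C3-O9 distance of 1.59 Å at the transition state. The forecast of 1.95 Å for C3-O9 came out 0.36 Å too long. The other bonds of the ring show a C3-O1 distance of 1.53 Å, an O6-H1 distance of 1.02 Å and an O1-H1 distance of 1.60 Å.

How far has each bond come? By bond order is meant the Wiberg bond order in the IAO basis, by charge the IAO charge, at B3LYP-D3(BJ)/def2-SVP. For the transfer of H1, O1-H1 stands at 82% of its change in bond order at the transition state, and O6-H1 stands at 79% of its change in bond order. Around C3, C3-O1 stands at 71% of its change in bond order, while C3-O9 stands at 45% of its change in bond order. On the side of C8, C8-O9 stands at 21% of its change in bond order. On average the several forming and breaking bonds stand at 60% of their change in bond order, with a synchronicity of 0.78 at the transition state. The path runs in one stage. The blind forecast that the transition state would be central holds: the saddle point is central.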